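`FC(F)(F)/[CH:8]=[CH:4]/[CH2:9][Si:5](F)(F)F>>FC(F)(F)[C@@H:8]([CH:4]=[CH2:9])[Si:5](F)(F)F`

`C/[CH:8]=[CH:4]/[CH2:9][Si:5](F)(F)F>>C[C@H:8]([CH:4]=[CH2:9])[Si:5](F)(F)F`

Taken from left to right as drawn, the one reaction is a 1,3-silyl shift of an allylsilane and so is the other.

One group separates the two reactions: the substituent on C8 is a trifluoromethyl group in the trifluoromethyl member and a methyl group in the methyl member. On the left-hand side of each reaction stands an open-chain alkene whose double bond joins C8 to C4. C4 carries the methylene carbon C9, and C9 carries the trifluorosilyl group through Si5. On the right-hand side stands an isomer of that molecule, in which C4 and C9 form a terminal vinyl group on C8 and Si5 is attached to C8 as well. C8 is there a stereocentre, bearing hydrogen, C4, Si5 and the varied group, and it is drawn as one configuration. The same bonds change in both members. The right-hand side has the Si5-C8 bond, which the left-hand side lacks, and the Si5-C9 bond is gone. C4-C8 drops to a single bond and C9-C4 rises to a double bond. The varied group sits directly on C8 on both sides, an atom whose bonds change: on the left it stands at the alkene end, with C4 and C9 between C8 and Si5; on the right it shares C8 with Si5.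

Two reaction energies within 1.0 kcal/mol of each other are too close to call; otherwise the more negative one is named as the lower; what is compared throughout is the electronic reaction energy in the gas phase; either member's reaction energy is a difference between the reactant and the product, each at its lowest located minimum: right-hand side less left-hand side; structures are not part of the comparison: reactants and products are those optimised at B3LYP-D3(BJ)/def2-SVP for both levels.

The reaction energies at B3LYP-D3(BJ)/def2-SVP are 2.5 kcal/mol (the trifluoromethyl member) and 3.6 kcal/mol (the methyl member): a difference of 1.1 kcal/mol, and the trifluoromethyl member lies lower.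

The trifluoromethyl member's reaction energy at B3LYP-D3(BJ)/def2-TZVP amounts to 4.3 kcal/mol, the methyl member's to 4.1 kcal/mol: too close to call, the difference being 0.2 kcal/mol.

The methyl member's reaction energy less the trifluoromethyl member's equals the energy of an exchange on paper, in which the methyl member's reaction runs forwards and the trifluoromethyl member's backwards.

On going from B3LYP-D3(BJ)/def2-SVP to B3LYP-D3(BJ)/def2-TZVP the reaction energy of the trifluoromethyl member shifts by +1.8 kcal/mol, the one of the methyl member by +0.5 kcal/mol; with its sign, the difference is +1.1 kcal/mol before and -0.2 kcal/mol after the change, 1.3 kcal/mol apart.

Within the class (245 counted pairs from 186 reactions), by size, reaction energies shift by 0.5 kcal/mol in the median and differences change by 0.4 kcal/mol; eight in ten differences change by no more than 0.8 kcal/mol; for the 137 pairs that can be ranked at B3LYP-D3(BJ)/def2-SVP, the ranking at B3LYP-D3(BJ)/def2-TZVP is the same in 110, reversed in none and too close to call in 27; this pair was itself counted.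

In the case of one more pair from this class, take the difference at B3LYP-D3(BJ)/def2-TZVP to be its value at B3LYP-D3(BJ)/def2-SVP: within 0.8 kcal/mol of that value eight times out of ten; the ranking is kept in 110 of 137 ranked pairs; the 0.4 kcal/mol of a difference compares with 0.5 kcal/mol for a reaction energy on its own: larger, though not double; the 0.8 kcal/mol reflects how the differences scatter, not how accurate either level is.

For this pair the rule is off by 1.3 kcal/mol, a miss outside the 0.8 kcal/mol that covers eight pairs in ten; at B3LYP-D3(BJ)/def2-SVP the lower reaction energy belongs to the trifluoromethyl member; at B3LYP-D3(BJ)/def2-TZVP the call is too close.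

How often such an estimate holds was counted on some computed cases of the class; for further cases it may hold less often.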